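In `C[CH2:7][OH:5].FC[CH:2]=[O:1]>>C[CH:7]=[O:5].FC[CH2:2][OH:1]`, H7-C7 breaks, O5-H5 breaks, H7-C2 forms and H5-O1 forms. Both hydrogens leave the alcohol `C[CH2:7][OH:5]`, and both arrive at the carbonyl group of `[O:1]=[CH:2]CF`, whose fluorine stands on the carbon next to C2. C7-O5 rises to a double bond, and C2-O1 drops to a single bond. As drawn, from left to right, this step is an uncatalysed transfer of two hydrogens from an alcohol to a carbonyl group.

What has to be known before anyone quotes a barrier for this step? Which kind of energy is meant, counted from which zero? At which level, and in which medium? How high is the saddle point under each of those choices?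

A number needs a stated convention: unless something else is named, an energy here is an electronic energy at ωB97M-V/def2-TZVP on geometries from B3LYP-D3(BJ)/def2-SVP in the gas phase and a barrier is counted from the separated molecules. On that convention the calculation finds a 26.0 kcal/mol barrier at ωB97M-V/def2-TZVP//B3LYP-D3(BJ)/def2-SVP in the gas phase, in electronic energy, above the separated molecules. Is that the quantity a sceptic wants? Every figure that comes now belongs to the same saddle point, so the next thing to ask is what each kind of energy counts.

With the zero-point term included, the step has a 23.9 kcal/mol barrier at ωB97M-V/def2-TZVP//B3LYP-D3(BJ)/def2-SVP in the gas phase, in electronic energy with zero-point energy, above the separated molecules. The enthalpy of activation is the heat that must go in at constant pressure to take the starting molecules to the saddle point. For this step that quantity appears as a 22.9 kcal/mol barrier at ωB97M-V/def2-TZVP//B3LYP-D3(BJ)/def2-SVP in the gas phase, in enthalpy, above the separated molecules.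

Free energy comes next, and it brings two further choices: the low modes and the standard state. The harmonic treatment yields a 36.1 kcal/mol barrier at ωB97M-V/def2-TZVP//B3LYP-D3(BJ)/def2-SVP in the gas phase, in free energy (harmonic, 1 atm), above the separated molecules. Handling the low modes after Grimme yields a 36.3 kcal/mol barrier at ωB97M-V/def2-TZVP//B3LYP-D3(BJ)/def2-SVP in the gas phase, in free energy (low modes after Grimme, 1 atm), above the separated molecules. What does the standard state do? Its change yields a 34.2 kcal/mol barrier at ωB97M-V/def2-TZVP//B3LYP-D3(BJ)/def2-SVP in the gas phase, in free energy (harmonic, 1 M), above the separated molecules in the harmonic treatment. With the Grimme treatment the figure is a 34.4 kcal/mol barrier at ωB97M-V/def2-TZVP//B3LYP-D3(BJ)/def2-SVP in the gas phase, in free energy (low modes after Grimme, 1 M), above the separated molecules.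

Does the level matter as well? Keep the geometries and change the method: on the geometries optimised at B3LYP-D3(BJ)/def2-SVP, the saddle point's and those of the minima on both sides, the barrier in electronic energy above the separated molecules in the gas phase comes to 16.6 kcal/mol at B3LYP-D3(BJ)/def2-SVP, 24.3 kcal/mol at B3LYP/6-31G(d), 22.1 kcal/mol at B3LYP-D3(BJ)/def2-TZVP, 23.1 kcal/mol at M06-2X/6-31G(d) and 26.0 kcal/mol at ωB97M-V/def2-TZVP. How far does each stand from the geometry's own level? Taking them one at a time, set against B3LYP-D3(BJ)/def2-SVP, B3LYP/6-31G(d)//B3LYP-D3(BJ)/def2-SVP raises the barrier, counted from the separated molecules, by 7.7 kcal/mol; both barriers are in electronic energy in the gas phase. Next, set against B3LYP-D3(BJ)/def2-SVP, B3LYP-D3(BJ)/def2-TZVP//B3LYP-D3(BJ)/def2-SVP raises the barrier, counted from the separated molecules, by 5.5 kcal/mol; both barriers are in electronic energy in the gas phase. And for the remaining one, set against B3LYP-D3(BJ)/def2-SVP, M06-2X/6-31G(d)//B3LYP-D3(BJ)/def2-SVP raises the barrier, counted from the separated molecules, by 6.5 kcal/mol; both barriers are in electronic energy in the gas phase.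

What happens once a continuum surrounds the molecules? For acetonitrile, going from the gas phase to a conductor-like polarizable continuum model of acetonitrile at B3LYP-D3(BJ)/def2-SVP, in electronic energy, raises the barrier, counted from the separated molecules, by 2.2 kcal/mol. The second model of that medium answers too: going from the gas phase to the SMD (solvation model based on density) continuum model of acetonitrile at B3LYP-D3(BJ)/def2-SVP, in electronic energy, raises the barrier, counted from the separated molecules, by 1.2 kcal/mol. For toluene, going from the gas phase to a conductor-like polarizable continuum model of toluene at B3LYP-D3(BJ)/def2-SVP, in electronic energy, raises the barrier, counted from the separated molecules, by 1.3 kcal/mol. The second model of that medium remains: going from the gas phase to the SMD (solvation model based on density) continuum model of toluene at B3LYP-D3(BJ)/def2-SVP, in electronic energy, moves the barrier, counted from the separated molecules, by 0.6 kcal/mol: the two values count as about the same.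

Where does the step lead, once `CC=O` and `OCCF` have formed? The path ends with a -3.4 kcal/mol reaction energy at ωB97M-V/def2-TZVP//B3LYP-D3(BJ)/def2-SVP in the gas phase, in electronic energy, between the minima at the two ends of the path. The calculation also gives a -3.7 kcal/mol reaction energy at B3LYP-D3(BJ)/def2-SVP in the gas phase, in electronic energy, between the minima at the two ends of the path.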